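The bonds to be made and broken in `Fc1c(F)c(F)c([C:1]#[N+:3][N-:4][C:2]2=[C:9]([CH3:7])CCC2)c(F)c1F>>Fc1c(F)c(F)c(/[CH:1]=[N:3]/[N:4]=[C:2]2/CCC[C:9]2=[CH2:7])c(F)c1F` are H7-C1, which forms, and H7-C7, which breaks. As drawn, from left to right, this step is a [1,6] shift of hydrogen from a methyl group, cis to the dipole on the far carbon of the vinyl group, to the nitrile carbon of an N-vinyl nitrile imine, giving an azine. This shift is one of two rival steps of this nitrile imine, and this calculation does not show it to beat the other, ring closure to a 4H-pyrazole. The reactant carries a pentafluorophenyl group on C1, a carbon with no hydrogen. C1 is joined by a triple bond to N3, which holds a formal positive charge, and N3 is bonded to N4, which holds a formal negative charge. N4 is bonded to C2, a member of a five-membered carbocycle in which C2 and C9 share the double bond. C9 bears the methyl carbon C7, and H7 is one of the three hydrogens on C7. The chain between the two carbons that exchange H7 runs C7, C9, C2, N4, N3, C1. H7 passes from C7 to C1, and in the product C1 bears the former H7, the aryl group and a double bond to N3, with both formal charges gone. C2-N4 rises to a double bond, C9-C2 drops to a single bond, and C7-C9 rises to a double bond. In the product C2 and C9 are neighbouring ring carbons, each with a double bond leading out of the ring, C2 to N4 and C9 to C7. C7 is a methylene end with two hydrogens. Every structure stays as optimised in the gas phase; a solvent model changes the energy alone; barriers are told in electronic energy, at B3LYP-D3(BJ)/def2-SVP; the zero of every barrier is the reactant at its lowest located minimum. For this step the calculation gives a barrier of 26.7 kcal/mol in the gas phase and of 25.4 kcal/mol in a conductor-like polarizable continuum model of acetonitrile, and the shift is -1.3 kcal/mol. With 99 steps of this class counted, the shifts centre on a median of -0.7 kcal/mol, with eight of ten inside -1.1 kcal/mol to -0.3 kcal/mol; this step belongs to those counted and lies below that span. Should a further step of the class come up, the barrier in the gas phase less 0.7 kcal/mol serves as the estimate of the one in the conductor-like model of acetonitrile, the margin being 0.4 kcal/mol, the span's greatest distance from the median; the margin tells how well the one medium's barrier can stand in for the other's, nothing on the continuum model's accuracy; more than half of the median shift is margin here (0.4 kcal/mol of 0.7 kcal/mol): the direction carries to a further step, the size much less so. Carried out on this step, the rule gives 26.7 kcal/mol less 0.7 kcal/mol, that is 26.0 kcal/mol; the calculation in the conductor-like model of acetonitrile gives 25.4 kcal/mol; the two lie 0.6 kcal/mol apart, outside the margin; without the 0.7 kcal/mol of the rule the gap is 1.3 kcal/mol.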